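`[CH:5]#[N+:6][CH2-:9].CO/[CH:2]=[CH:4]/C#N`

Which bonds have to be made and which broken, with C5-C4 and C9-C2 as the pair to look for? Read them off the reaction as drawn: `[CH:5]#[N+:6][CH2-:9].CO/[CH:2]=[CH:4]/C#N>>CO[C@H:2]1[CH2:9][N:6]=[CH:5][C@@H:4]1C#N`. As drawn, from left to right, this step is a 1,3-dipolar cycloaddition of a nitrile ylide to an alkene.

Start with the nitrile ylide, `[CH:5]#[N+:6][CH2-:9]`. You have a chain of three heavy atoms: C5, N6 and C9. C5 carries one hydrogen and is joined to N6 by a triple bond. N6 bears the formal positive charge. C9 is a methylene end and bears the formal negative charge. Nothing else sits on this chain.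

Now the alkene, `CO/[CH:2]=[CH:4]/C#N`. What sits on its two carbons? C2 carries a methoxy group and one hydrogen, C4 a cyano group and one hydrogen, and the two groups are drawn trans across the double bond.

Which end meets which? Follow the labels. The hydrogen-bearing carbon of the ylide, C5, goes to the cyano-bearing carbon: C5-C4 forms. The methylene end goes to the methoxy-bearing carbon: C9-C2 forms. Does any bond break outright? None does. C4-C2 drops to a single bond.

And what do you have at the end? The product is `CO[C@H:2]1[CH2:9][N:6]=[CH:5][C@@H:4]1C#N`. New in it is a ring of five atoms with one nitrogen, closed through the two new bonds, and a double bond between N6 and C5 where the triple bond stood. The formal charges are gone, and C2 and C4 are now stereocentres, bearing the methoxy and cyano groups.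

On geometries from B3LYP-D3(BJ)/def2-SVP throughout: electronic energies in the gas phase, with barriers from the separated molecules. This step's barrier is 7.4 kcal/mol at B3LYP-D3(BJ)/def2-SVP and 9.5 kcal/mol at ωB97M-V/def2-TZVP: it moves by +2.1 kcal/mol. The 104 steps of its class computed alike show +2.7 kcal/mol in the median for that change, eight of ten between +2.2 kcal/mol and +3.2 kcal/mol: this step lies under the lower end of that span. Add the class's median to a barrier at B3LYP-D3(BJ)/def2-SVP: in eight of ten or more of these steps the sum lay within 0.5 kcal/mol of the barrier at ωB97M-V/def2-TZVP; on a next step of the class allow for as much. For this step the sum is 10.1 kcal/mol and the barrier at ωB97M-V/def2-TZVP 9.5 kcal/mol: 0.6 kcal/mol apart, outside the allowance; taken as it is, the barrier at B3LYP-D3(BJ)/def2-SVP misses that at ωB97M-V/def2-TZVP by 2.1 kcal/mol; this step is itself among the 104 steps counted.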